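In `C[Si:9](C)(C)[C:1](c1c(F)c(F)c(F)c(F)c1F)=[O:6]>>C[Si:9](C)(C)[O:6][C:1]c1c(F)c(F)c(F)c(F)c1F`, the bond Si9-C1 has to break and the bond Si9-O6 has to form. The reactant carries a trimethylsilyl group on C1, and C1 also holds O6 by a double bond and a ring of six carbons bearing five fluorine atoms. In the product, silicon is bonded to O6, C1-O6 drops to a single bond, and C1 has two neighbours: O6 and the ring. Both sides show silicon with its three methyl groups and the same ring. The step drawn here, read from left to right, is a 1,2-shift of silicon from carbon to oxygen in an acylsilane.

The saddle point between the two sides and the minima on either side were optimised at B3LYP-D3(BJ)/def2-SVP, and every other level named below is a single point on those geometries. How high does the saddle point stand above the reactant? What does the same saddle point give at other levels, and how far do those numbers differ from the one at the level of the geometry? What separates the two sides in energy?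

Barriers are counted from the reactant at its lowest located minimum; unless something else is named they are given in electronic energy, in the gas phase, at B3LYP-D3(BJ)/def2-SVP. For this step the calculation finds a barrier in electronic energy above the reactant at its lowest located minimum at B3LYP-D3(BJ)/def2-SVP in the gas phase that comes to 36.4 kcal/mol. Next, a single point with the same basis set yields a barrier in electronic energy above the reactant at its lowest located minimum at PBE0-D3(BJ)/def2-SVP//B3LYP-D3(BJ)/def2-SVP in the gas phase that comes to 35.6 kcal/mol. Another functional on another basis set gives a barrier in electronic energy above the reactant at its lowest located minimum at M06-2X/6-311+G(d,p)//B3LYP-D3(BJ)/def2-SVP in the gas phase that comes to 34.6 kcal/mol. A further pair of functional and basis set gives a barrier in electronic energy above the reactant at its lowest located minimum at ωB97X-D/def2-TZVP//B3LYP-D3(BJ)/def2-SVP in the gas phase that comes to 32.2 kcal/mol.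

Now the two sides themselves. Between reactant and product, the step carries a 28.3 kcal/mol reaction energy in electronic energy between the separate, relaxed molecules of the two sides at B3LYP-D3(BJ)/def2-SVP in the gas phase. The first of the single points gives a 29.8 kcal/mol reaction energy in electronic energy between the separate, relaxed molecules of the two sides at PBE0-D3(BJ)/def2-SVP//B3LYP-D3(BJ)/def2-SVP in the gas phase. The second gives a 24.4 kcal/mol reaction energy in electronic energy between the separate, relaxed molecules of the two sides at M06-2X/6-311+G(d,p)//B3LYP-D3(BJ)/def2-SVP in the gas phase, and the third a 24.9 kcal/mol reaction energy in electronic energy between the separate, relaxed molecules of the two sides at ωB97X-D/def2-TZVP//B3LYP-D3(BJ)/def2-SVP in the gas phase.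

How far does each barrier lie from the one at the level of the geometry? Taking the levels in the same order, in electronic energy in the gas phase, the change from B3LYP-D3(BJ)/def2-SVP to PBE0-D3(BJ)/def2-SVP//B3LYP-D3(BJ)/def2-SVP moves the barrier, counted from the reactant at its lowest located minimum, by 0.8 kcal/mol, which counts as about the same. For the next pair of functional and basis set, in electronic energy in the gas phase, the change from B3LYP-D3(BJ)/def2-SVP to M06-2X/6-311+G(d,p)//B3LYP-D3(BJ)/def2-SVP lowers the barrier, counted from the reactant at its lowest located minimum, by 1.8 kcal/mol. Finally, in electronic energy in the gas phase, the change from B3LYP-D3(BJ)/def2-SVP to ωB97X-D/def2-TZVP//B3LYP-D3(BJ)/def2-SVP lowers the barrier, counted from the reactant at its lowest located minimum, by 4.2 kcal/mol.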